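Question: how high is the barrier for the loss of water from `CC(C)(C[CH2:7]O)[C:6](=O)[OH:8]` with ring closure, and how does the number depend on the level at which it is evaluated?

Answer. Four bonds change in this step. C7-C6 forms and O8-H7 forms; C7-H7 breaks and C6-O8 breaks. With labels the step reads `CC(C)(C[CH2:7]O)[C:6](=O)[OH:8]>>CC1(C)C[CH:7](O)[C:6]1=O.[OH2:8]`. In the reactant `CC(C)(C[CH2:7]O)[C:6](=O)[OH:8]`, C7 is the carbon that carries the alcohol oxygen and the hydrogen H7, while C6 is the carboxyl carbon and O8 its hydroxyl oxygen. Between C7 and C6 lie a methylene carbon and the carbon with the two methyl groups, so the new carbon-carbon bond closes a ring of four carbons in `CC1(C)C[CH:7](O)[C:6]1=O`. H7 and the hydroxyl group on O8 leave as `[OH2:8]`. At the saddle point the reacting atoms C7, H7, O8 and C6 form a ring of four atoms.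

The saddle point and the minima on both sides of it were optimised at B3LYP-D3(BJ)/def2-SVP; the other levels are single points on those structures. Two questions are open. How high is the barrier at the level that gave the geometries? What do the other levels make of it, and of the reaction energy?

A convention comes before any energy: what follows is electronic energy at B3LYP-D3(BJ)/def2-SVP in the gas phase wherever nothing else is named, with each barrier counted from the minimum at the reactant end of the path. For the climb from the reactant minimum to the saddle point the calculation gives a barrier in electronic energy above the minimum at the reactant end of the path at B3LYP-D3(BJ)/def2-SVP in the gas phase that comes to 86.8 kcal/mol. The balance of the step is a reaction energy in electronic energy between the minima at the two ends of the path at B3LYP-D3(BJ)/def2-SVP in the gas phase that comes to 27.7 kcal/mol.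

Next comes the level of the same name with the dispersion term left out. It yields a barrier in electronic energy above the minimum at the reactant end of the path at B3LYP/def2-SVP//B3LYP-D3(BJ)/def2-SVP in the gas phase that comes to 87.7 kcal/mol, and beside it stands a reaction energy in electronic energy between the minima at the two ends of the path at B3LYP/def2-SVP//B3LYP-D3(BJ)/def2-SVP in the gas phase that comes to 28.0 kcal/mol. As for the dispersion term itself, at B3LYP-D3(BJ)/def2-SVP, in electronic energy, the D3(BJ) dispersion term moves the barrier, counted from the minimum at the reactant end of the path, by 0.9 kcal/mol, which counts as about the same.

The remaining level differs in name and in basis set. Here the computed result is a barrier in electronic energy above the minimum at the reactant end of the path at M06-2X/def2-TZVP//B3LYP-D3(BJ)/def2-SVP in the gas phase that comes to 92.0 kcal/mol, and the step comes out with a reaction energy in electronic energy between the minima at the two ends of the path at M06-2X/def2-TZVP//B3LYP-D3(BJ)/def2-SVP in the gas phase that comes to 28.5 kcal/mol. Against the geometry's own level, in electronic energy in the gas phase, the change from B3LYP-D3(BJ)/def2-SVP to M06-2X/def2-TZVP//B3LYP-D3(BJ)/def2-SVP raises the barrier, counted from the minimum at the reactant end of the path, by 5.2 kcal/mol.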